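The reactant `C[O:7][CH2:9][C@:2](C)(N)[CH2:8]N` has a quaternary carbon, C2, that bears four different neighbours: a methyl group, an amino group, the aminomethyl carbon C8 and the methylene carbon C9, which in turn carries the methoxy oxygen O7. In the product `C[O:7][C@:2](C)(N)[CH2:9][CH2:8]N` the oxygen O7 sits directly on C2, and C9 has moved into the chain between C2 and C8. Reading the two drawings against one another gives the bonds that change. C9-O7 breaks and C2-O7 forms, so the methoxy group passes from C9 to its neighbour C2. C2-C8 breaks and C9-C8 forms, so the aminomethyl carbon travels the opposite way. C2-C9 is a single bond on both sides. The reacting atoms C2, C8, C9 and O7 form a ring of four atoms at the transition state.

How high is the barrier of such a double exchange, and what can be said before the case itself is treated? A set of related reactions supplies a starting point.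

What makes these reactions one class: C9-C8 and C2-O7 form, and C2-C8 and C9-O7 break; one reactant molecule; the RGD1 data set, computed anew at B3LYP-D3(BJ)/def2-SVP. Nothing else is shared by rule. The numbers of the class are counted over the 57 reactions of this class from the RGD1 data set that we have computed anew, each with a path of our own that joins its two ends.

An energy scale is needed next: barriers are counted from the minimum at the reactant end of the path; unless something else is named they are given in electronic energy, in the gas phase, at ωB97M-V/def2-TZVP//B3LYP-D3(BJ)/def2-SVP. How close does such a card come for its own entries? The test over the set yields a mean absolute error of 4.1 kcal/mol for the card's own estimate of the barrier in electronic energy (the median of the other members), each member left out in turn. The anchor itself is a median barrier of the class of 86.7 kcal/mol in electronic energy above the minimum at the reactant end of the path. The spread around it is marked by a 10th-percentile barrier of the class of 81.9 kcal/mol and by a 90th-percentile barrier of the class of 93.4 kcal/mol. For the energy change from one end to the other, the set has a median reaction energy of the class of -4.1 kcal/mol in electronic energy.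

For the present rearrangement, the class card's estimate of 86.6 kcal/mol for the barrier in electronic energy above the minimum at the reactant end of the path at ωB97M-V/def2-TZVP//B3LYP-D3(BJ)/def2-SVP in the gas phase, made without this reaction, came out 0.6 kcal/mol too low. The calculation on this reaction itself finds an 87.2 kcal/mol barrier in electronic energy above the minimum at the reactant end of the path at ωB97M-V/def2-TZVP//B3LYP-D3(BJ)/def2-SVP in the gas phase. Between the two drawn structures it gives a reaction energy of -4.4 kcal/mol in electronic energy between the minima at the two ends of the path at ωB97M-V/def2-TZVP//B3LYP-D3(BJ)/def2-SVP in the gas phase.

What does the four-atom ring look like at the saddle point? The set provides a median C9-C8 length of 2.15 Å at the transition states of the class and a 90th-percentile C9-O7 length of 2.46 Å. The optimised saddle point of this reaction shows 2.06 Å for C9-C8 and 2.45 Å for C2-O7 and 2.31 Å for C2-C8 and 1.96 Å for C9-O7 at the transition state. For the new carbon-carbon bond, the class card's estimate of 2.16 Å for C9-C8 at the transition state, made without this reaction, came out 0.10 Å too long. For the new bond to oxygen, the class card's estimate of 2.38 Å for C2-O7 at the transition state, made without this reaction, came out 0.07 Å too short. On the side of the departing aminomethyl carbon, the class card's estimate of 2.23 Å for C2-C8 at the transition state, made without this reaction, came out 0.08 Å too short. For the departing oxygen, the class card's estimate of 2.18 Å for C9-O7 at the transition state, made without this reaction, came out 0.22 Å too long.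

Distances alone do not say how far a bond has changed, and for that question the bond orders are of Wiberg's kind, in the IAO basis, at B3LYP-D3(BJ)/def2-SVP. Where along the path does the summit lie? By this measure the saddle point is central. Which of the two forming bonds has come further? At the transition state, C2-O7 is less advanced than C9-C8. How do the breaking bonds stand against the forming ones? At the transition state, C2-C8 is further along than C9-C8, and C9-O7 is further along than C9-C8 at the transition state.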